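What the forecaster could see was the drawn step and the list of bonds that change; what it could not see was any number from the calculation. The step as drawn is `[C@@H]1([C@@H]2N(C1=O)C(=C(C#N)CS2)[C@@](OCC(F)(F)F)([O-:9])[NH+:3]1CCCC1)NC(=O)Cc1cccs1.c1c[c:5]([nH:2]cc1)=[O:6]>>C1C[N:3](CC1)[C@@]([OH:9])(OCC(F)(F)F)C1N2[C@@H]([C@@H](C2=O)NC(Cc2cccs2)=O)SCC=1C#N.c1[c:5]([OH:6])[n:2]ccc1`. As drawn, the step is a proton relay via 2-pyridone which converts a zwitterionic tetrahedral adduct into the neutral one.

The substrate has a four-membered ring with an amide carbonyl, fused to a six-membered ring that holds sulfur. One carbon outside these rings bears O9, N3 and a trifluoroethoxy group. O9 carries the formal negative charge, while N3 carries the formal positive charge and H3. In the pyridone, H2 sits on N2 and O6 is double-bonded to C5. Two bonds form, O9-H2 and H3-O6, and two break, N3-H3 and N2-H2. O6-C5 drops to a single bond.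

The forecaster reasoned that the pyridone would work as a shuttle for two protons. The forecaster judged the charge separation in the substrate to be poorly supported, and it concluded that the reactant should be a high-energy species. Neutralising the charges should release a great deal of energy, even after paying for the less favourable hydroxypyridine tautomer. The forecaster assumed a short contact between H2 and O9 in the reactants, and it inferred that little heavy-atom motion would be needed. It expected the barrier to be paid mainly for compressing the ring of contacts and moving the protons. The forecaster expected an early transition state because the step should be strongly downhill. It reasoned that H2 should be nearer N2 than O9 at that point, with N2-H2 stretched moderately.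

Counting starts at the reactant-side minimum, with gas-phase electronic energy, unless noted; in that minimum the molecules form one complex. Both energies and geometries are those of a neural network potential named OrbMol v2.

The two sides of the step are separated by a reaction energy of -1.4 kcal/mol from start to end of the path, with the products together as one complex. At this level, and between these complexes, the step is less downhill than the forecaster expected. The climb between them comes out as a barrier of 5.1 kcal/mol. The blind forecast of 3.0 kcal/mol for the barrier lay 2.1 kcal/mol too low. The barrier belongs to a single starting conformer.

The next question concerns the bonds around the two protons. For H3, the calculation sets N3-H3 measuring 1.05 Å at the path's reactant end beside an N3-H3 separation of 1.21 Å in the transition state. On the oxygen of the pyridone, the optimised structures pair H3-O6 measuring 1.30 Å at the transition state with an H3-O6 separation of 1.00 Å in the path's last minimum. Bond orders are of Wiberg's kind, from GFN2-xTB. Around H3, the saddle point has an N3-H3 bond order of 0.52 at the transition state and an H3-O6 bond order of 0.35. In the pyridone, the same structure has an O6-C5 bond order of 1.33. Around H2, it has an O9-H2 bond order of 0.45 and an N2-H2 bond order of 0.41.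

The lengths around H2 remain. On the oxygen of the substrate, the computed structures give O9-H2 at 1.19 Å at the transition state and O9-H2 measuring 1.00 Å at the path's product end. The blind guess of 1.35 Å for O9-H2 at the saddle proved 0.16 Å too long. Set beside the other forming bond, O9-H2 in the transition structure, 1.19 Å, is shorter than H3-O6, 1.30 Å. On the nitrogen of the pyridone, the computation yields an N2-H2 separation of 1.05 Å at the path's start and N2-H2 measuring 1.30 Å in the transition state. The forecast of 1.18 Å for N2-H2 proved 0.12 Å too short. The potential approximates ωB97M-V/def2-TZVPD. A correction fitted to DFT on related steps lowered the energy of the saddle point by three tenths of a kcal/mol.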